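Look at the two molecules as drawn before anything else. The first is `C[OH:5]`: a methyl group sits on O5, and O5 carries H5. The second is `N/[N:9]=[N:6]\O`: N9 and N6 are joined by a double bond, an amino group sits on N9, and a hydroxyl group sits on N6. The product is `C[O:5][N:9](N)[NH:6]O`.

What has to happen? O5-H5 breaks. O5-N9 forms, and H5-N6 forms. N6-N9 drops to a single bond. So the methoxy part ends up on the nitrogen that bears the amino group, and the hydrogen ends up on the nitrogen that bears the hydroxyl group. How are the reacting atoms arranged at the saddle point? O5, H5, N6 and N9 form a ring of four atoms there.

The saddle point and the minima on both sides of it were optimised at B3LYP-D3(BJ)/def2-SVP; each other level is a single point on those geometries. Now you can ask what is still open. How high is the barrier of this step? And by how much does that number differ when you go to another level? Before any energy you need the convention: energies are given in electronic energy at B3LYP-D3(BJ)/def2-SVP in the gas phase, unless something else is named, and a barrier is counted from the separated molecules.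

Take the shifts before the barriers, beginning with the level whose name stands nearest to the geometry's own. In electronic energy in the gas phase, the change from B3LYP-D3(BJ)/def2-SVP to B3LYP/def2-SVP//B3LYP-D3(BJ)/def2-SVP raises the barrier, counted from the separated molecules, by 2.8 kcal/mol. What about the next level? In electronic energy in the gas phase, the change from B3LYP-D3(BJ)/def2-SVP to M06-2X/def2-TZVP//B3LYP-D3(BJ)/def2-SVP raises the barrier, counted from the separated molecules, by 13.5 kcal/mol. One level remains. In electronic energy in the gas phase, the change from B3LYP-D3(BJ)/def2-SVP to ωB97M-V/def2-TZVP//B3LYP-D3(BJ)/def2-SVP raises the barrier, counted from the separated molecules, by 10.5 kcal/mol.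

And the barriers themselves, in the same order of levels? The calculation finds that on the geometries optimised at B3LYP-D3(BJ)/def2-SVP, the saddle point's and those of the minima on both sides, the barrier in electronic energy above the separated molecules in the gas phase comes to 51.1 kcal/mol at B3LYP-D3(BJ)/def2-SVP, 53.9 kcal/mol at B3LYP/def2-SVP, 64.6 kcal/mol at M06-2X/def2-TZVP and 61.7 kcal/mol at ωB97M-V/def2-TZVP.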